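`CN(C)C(=O)[CH:5]=[N+:2]=[N-:7].CC(=O)[C:8]#[CH:4]`

Ring of atoms to keep in view: at the saddle point the reacting atoms form a ring of five, running C5, N2, N7, C4, C8 and back to C5. The step as drawn: `CN(C)C(=O)[CH:5]=[N+:2]=[N-:7].CC(=O)[C:8]#[CH:4]>>CC(=O)[C:8]1=[CH:4][N:7]=[N:2][C@@H:5]1C(=O)N(C)C`.

Left of the arrow stand two molecules. The diazo partner, `CN(C)C(=O)[CH:5]=[N+:2]=[N-:7]`, has C5 double-bonded to N2 and N2 double-bonded to N7, with a formal plus on N2 and a formal minus on N7. The other partner, `[CH:4]#[C:8]C(C)=O`, is a terminal alkyne with C8 triple-bonded to C4. Right of the arrow stands one molecule, `CC(=O)C1=CN=N[C@@H]1C(=O)N(C)C`: a five-membered ring with two nitrogens side by side, one carbon-carbon double bond, one nitrogen-nitrogen double bond, and no formal charge anywhere.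

The step drawn here, read from left to right, is a 1,3-dipolar cycloaddition of a diazo compound to an alkyne.

Now the bookkeeping, atom by atom. Two bonds form: C5-C8 forms between the diazo carbon and the alkyne carbon that carries the acetyl group, and N7-C4 forms between the terminal nitrogen and the alkyne carbon that carries the hydrogen. C5-N2 drops to a single bond. C8-C4 drops to a double bond. N2 and N7 are drawn double-bonded on both sides of the arrow, and their formal charges are gone on the right. All the atoms joined on the left stay joined on the right.

Next, what sits on the reacting atoms. C5 carries one hydrogen and the dimethylamide group, attached through its carbonyl carbon, and it keeps both. C8 carries the acetyl group, also attached through its carbonyl carbon. C4 carries a hydrogen. N2 and N7 carry nothing beyond each other and their ring neighbours on the right.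

In the product, C5 is the one saturated ring atom, a stereocentre drawn with a set configuration, bonded to N2, C8, its hydrogen and the amide carbonyl carbon. C8 and C4 are the double-bonded ring carbons, and N2 and N7 are the double-bonded ring nitrogens. The orientation as drawn puts the two carbonyl groups on neighbouring ring atoms, C5 and C8, and leaves the hydrogen-bearing C4 joined to N7.

At B3LYP-D3(BJ)/def2-SVP in the gas phase: electronic energies, counted from the complex of the two partners; a bond's progress is the share made of its change in Wiberg bond order between the path's two ends. This step's barrier is 19.7 kcal/mol and its reaction energy -40.7 kcal/mol. The saddle point in numbers: C5-C8 2.25 Å (bond order 0.29) and N7-C4 2.14 Å (bond order 0.34). There the two forming bonds have come 30% of their way on the mean; in its class, 233 steps computed alike, the median is 27% and eight of ten lie between 23% and 30%: this step lies at the upper edge of that span. Cut in two at their median reaction energy, -44.0 kcal/mol, these steps part so: the more downhill half has its saddle points at a median of 25%, the other half at 28%: in this class the bonds have come less far at the saddle points of the more downhill steps; this step is of the less downhill half. Taken class by class, 87 classes computed alike: the classes' saddle points lie at a median of 27% in the third with the most downhill median reaction energies (-107.9 kcal/mol to -31.5 kcal/mol), 39% in the middle third, 51% in the third at the uphill end (-9.5 kcal/mol to +39.7 kcal/mol); this step's class, at -44.0 kcal/mol, belongs to the first third; for related steps textbooks know this direction, the more downhill the earlier the saddle point, as the Hammond postulate.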